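On the left, a butanoyl group sits on an enol oxygen, and a ketone lies three carbons along the chain from that oxygen: `CCC[C:8](=O)[O:7]/[C:5](C)=[CH:6]\[C:1](CC)=[O:3]>>CCC[C:8](=O)[O:3]/[C:1](CC)=[CH:6]\[C:5](C)=[O:7]`. The step drawn here, read from left to right, is a 1,5-shift of an acyl group between the two oxygens of an enol ester of a 1,3-dicarbonyl compound.

Take the acyl end of the reactant to begin with. The acyl carbon, C8, is attached to O7, and it also bears its own doubly bonded oxygen and a straight chain of three carbons. O7 is attached to C5, which bears a methyl group and is joined by a double bond to C6. C6 has a single hydrogen and links on to C1, the ketone carbon, which bears an ethyl group and is double-bonded to O3. As drawn, O7 and C1 stand on the same side of the C5-C6 double bond. Take the acyl group away and what remains is the skeleton of a diketone with a methyl end and an ethyl end. O7 and O3 are the two ends of a five-atom chain: O7, C5, C6, C1, O3.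

Six bonds change in this one step. O3-C8 forms and O7-C8 breaks. Along the chain, C1-C6 rises to a double bond, C5-O7 rises to a double bond, O3-C1 drops to a single bond and C6-C5 drops to a single bond. Nothing enters or leaves, so reactant and product are isomers.

The product is again an enol ester. O3 now bears the butanoyl group, C1 keeps its ethyl group and has its new double bond to C6, and C5, with its methyl group, is now the ketone carbon, with O7 as its oxygen. As drawn, O3 and C5 stand on the same side of the C1-C6 double bond.

The geometries come from B3LYP-D3(BJ)/def2-SVP; the barriers, electronic energies in the gas phase, count from the reactant at its lowest located minimum. This step's barrier is 13.4 kcal/mol at B3LYP-D3(BJ)/def2-SVP and 12.8 kcal/mol at B3LYP-D3(BJ)/def2-TZVP: it moves by -0.6 kcal/mol. For that change the class's median is -0.1 kcal/mol over 160 steps computed alike; eight of ten lie between -0.5 kcal/mol and +0.7 kcal/mol; this step lies under the lower end of that span. A small median move, -0.1 kcal/mol: on a next step of this class computed alike allow for 0.8 kcal/mol around the barrier at B3LYP-D3(BJ)/def2-SVP with the median added: so near the sum came to the barrier at B3LYP-D3(BJ)/def2-TZVP in eight of ten or more of these steps. For this step the sum is 13.3 kcal/mol and the barrier at B3LYP-D3(BJ)/def2-TZVP 12.8 kcal/mol: 0.5 kcal/mol apart, within the allowance.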